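Start with what you can read off the drawing. In `[BH3-:4][N@H+:9](C)c1cccc(Cl)c1` the nitrogen N9 carries a methyl group, a chlorinated aryl ring, the hydrogen H9 and the boron B4, and B4 in turn carries the hydrogen H4. That molecule meets a carbonyl compound, and for the hydrogen member the reaction as drawn is `C[N@H+:9](c1cccc(Cl)c1)[BH3-:4].[CH2:1]=[O:7]>>C[N:9](c1cccc(Cl)c1)[BH2:4].[CH3:1][OH:7]`. What has to happen? Two bonds form, H9-O7 and H4-C1, and two break, H9-N9 and B4-H4. Where does the change sit? C1 is the carbonyl carbon, an atom that gains a bond. The hydrogen member brings the partner `[CH2:1]=[O:7]`, with a hydrogen on C1, and the methyl member brings `C[CH:1]=[O:7]`, with a methyl group on C1.

What would you expect from the structures alone? The forecaster reasoned that a methyl group on C1 would feed electron density into that carbon. That should make C1 a poorer acceptor for H4. The forecaster also expected the methyl group to push against the groups on N9 in the tight cyclic arrangement. The forecaster concluded that both effects would act in one direction. The hydrogen member should then have the lower barrier, and the forecaster put a definite figure on the gap.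

Unless the sentence names something else, read every energy as electronic energy at ωB97M-V/def2-TZVP on geometries from B3LYP-D3(BJ)/def2-SVP in the gas phase and every barrier as measured from the separated molecules. The blind forecast that the hydrogen member would have the lower barrier holds: the barrier in electronic energy above the separated molecules at ωB97M-V/def2-TZVP//B3LYP-D3(BJ)/def2-SVP in the gas phase for the hydrogen member, 2.6 kcal/mol, is lower than that for the methyl member, 5.6 kcal/mol. For the size of the gap, the blind forecast of 3.0 kcal/mol for the gap by which the hydrogen member would lie below the other, both barriers taken in electronic energy above the separated molecules at ωB97M-V/def2-TZVP//B3LYP-D3(BJ)/def2-SVP in the gas phase, came out exactly right, which counts as a hit. Across the pair, the barrier in electronic energy above the separated molecules at ωB97M-V/def2-TZVP//B3LYP-D3(BJ)/def2-SVP in the gas phase of the methyl member lies 3.0 kcal/mol above that of the hydrogen member.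

Now look inside each transition state. By bond order is meant the Wiberg bond order in the IAO basis, by charge the IAO charge, at B3LYP-D3(BJ)/def2-SVP. The transition state is early in both members. The group stands on C1. The bond to ask about next is H4-C1, and beside it B4-H4, which holds the same hydrogen. Here at the transition state of the hydrogen member, B4-H4 and H4-C1 are about equally far along, and at the transition state of the methyl member, B4-H4 and H4-C1 are about equally far along. How do the two members compare on these bonds and on the atoms around them? The two members are about the same in the share of its change in bond order that H4-C1 has made, the share of its change in bond order that H9-N9 has made, the share of its change in bond order that B4-H4 has made, the charge on H9, the charge on N9, the charge on B4, the charge on H4 and the charge on O7, all at the transition state.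

What differs, then? Go to O7, the other end of the carbonyl. The share of its change in bond order that H9-O7 has made at the transition state of the hydrogen member, 24%, is smaller than that at the transition state of the methyl member, 30%. Set against the bond at C1, at the transition state of the hydrogen member, H9-O7 is less advanced than H4-C1, and H4-C1 is further along than H9-O7 at the transition state of the methyl member. And H9-N9, the bond that gives up H9? H9-O7 and H9-N9 are about equally far along at the transition state of the hydrogen member, and at the transition state of the methyl member, H9-O7 and H9-N9 are about equally far along. How do the two breaking bonds stand against each other? At the transition state of the hydrogen member, B4-H4 is further along than H9-N9, and at the transition state of the methyl member, B4-H4 is further along than H9-N9.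

Back at C1, the atom that carries the change, what charge do you find? The charge on C1 at the transition state of the methyl member, 0.19 e, is more positive than that at the transition state of the hydrogen member, 0.05 e.

Where does the step end? The reaction energy in electronic energy between the separate, relaxed molecules of the two sides at ωB97M-V/def2-TZVP//B3LYP-D3(BJ)/def2-SVP in the gas phase for the hydrogen member, -28.4 kcal/mol, is lower than that for the methyl member, -22.5 kcal/mol.

What about the method that supplied the geometries? The barrier in electronic energy above the separated molecules at B3LYP-D3(BJ)/def2-SVP in the gas phase for the hydrogen member, -5.1 kcal/mol, is lower than that for the methyl member, -1.9 kcal/mol.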